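The forecaster thought first of an acyl shift on seeing `C[C:3](=O)/[C:9](C)=[N:8]\[CH:4]=[C:2]=[NH:6]` beside `[H]/[N:6]=[C:2](\[C:3](C)=O)[CH:4]=[N+:8]=[C-:9]C`. In the reactant the acetyl carbon C3 is attached to the imine carbon C9. In the product it is attached to C2, the central carbon of the cumulated unit that ends in N6. Between C9 and C2 lie N8 and C4, and no hydrogen changes its place. The product as drawn carries a formal positive charge on N8 and a formal negative charge on C9, where the reactant is drawn without formal charges.

The forecaster pictured C3 bridging both termini at once within a ring. It reasoned that the carbonyl group of the migrating carbon should steady that bridging position. It also reasoned that C2 should accept a new bond readily. Both points, in the forecaster's view, should ease the shift compared with the migration of a plain alkyl group. Against this, the forecaster argued that the charge-separated product should lie above the neutral reactant in energy. The forecaster inferred that the transition state should therefore look like the product. The new link to C2 was expected to be largely made, and the old link to C9 was expected to be stretched further than the new one. The forecaster thought that the ring should keep the termini close, so that neither distance should be extreme. For the barrier, the forecaster reasoned that the cyclic arrangement and the costly product should push it up, while the acyl character of the migrating group should hold it back.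

The geometry of the saddle point comes before any energy. C3-C9 breaks and C3-C2 forms in the same step, and C3, C9, N8, C4 and C2 make up the five-membered ring of the transition state, with N6 outside it. For reference, the optimised minima have C3-C9 at 1.52 Å at the reactant end of the path and C3-C2 at 1.54 Å at the product end of the path. For the forming bond the optimised saddle point has C3-C2 at 1.64 Å at the transition state. On this distance, the forecast of 1.85 Å for C3-C2 came out 0.21 Å too long. The breaking bond is found with C3-C9 at 1.99 Å. The forecast of 2.05 Å for C3-C9 came out 0.06 Å too long, which counts as a hit.

Lengths alone leave open how much bonding each contact carries. For what follows, the bond orders are of Wiberg's kind, in the IAO basis and the charges are IAO charges, at B3LYP-D3(BJ)/def2-SVP. The analysis assigns a bond order of 0.79 for C3-C2 at the transition state and a bond order of 0.40 for C3-C9. Set against the product values, C3-C2 has covered 84% of the way to its product bond order, while C3-C9 has covered 58% of the way to its product bond order. The chain between the termini is described by a bond order of 1.73 for C9-N8, a bond order of 1.57 for C4-N8 and a bond order of 1.08 for C4-C2. Outside the ring, the computed structure has a bond order of 1.93 for N6-C2. Over the pair of bonds that are made and unmade, the two forming and breaking bonds have made 71% of their change in bond order on average. As to where the saddle point lies on the path, the blind forecast that the transition state would be late holds: the transition state is late.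

The charges on the three carbons that exchange the acetyl group can be set beside their reactant values. The migrating carbon carries 0.34 e on C3 at the reactant end of the path and 0.29 e on C3 at the transition state. The carbon it leaves has 0.12 e on C9 at the reactant end of the path and 0.11 e on C9 at the transition state. The carbon it joins has 0.17 e on C2 at the reactant end of the path and 0.12 e on C2 at the transition state.

There remain the energies, for which a convention is needed: barriers are counted from the minimum at the reactant end of the path; unless something else is named they are given in electronic energy, in the gas phase, at ωB97M-V/def2-TZVP//B3LYP-D3(BJ)/def2-SVP. The two minima are separated by a reaction energy in electronic energy between the minima at the two ends of the path at ωB97M-V/def2-TZVP//B3LYP-D3(BJ)/def2-SVP in the gas phase that comes to 14.7 kcal/mol. The climb to the saddle point comes out as a barrier of 39.1 kcal/mol in electronic energy above the minimum at the reactant end of the path at ωB97M-V/def2-TZVP//B3LYP-D3(BJ)/def2-SVP in the gas phase. Regarding that height, the blind forecast of 40.0 kcal/mol for the barrier in electronic energy above the minimum at the reactant end of the path at ωB97M-V/def2-TZVP//B3LYP-D3(BJ)/def2-SVP in the gas phase came out 0.9 kcal/mol too high, which counts as a hit.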